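`CC[C:2](=O)[CH2:9][CH2:3]C`

In step 1 C2-H3 forms and C3-H3 and C9-C2 break. That is the whole opening step, and what it leaves behind is two molecules where there was one. The reactant is the six-carbon ketone `CCCC(=O)CC`; with labels it reads `C[CH2:8][C:2](=O)[CH2:9][CH2:3]C`. Reading the labels: C2 is the carbonyl carbon, C9 is the methylene next to it on the propyl side, and C3 is the methylene beyond C9, which carries a methyl group and H3. C8 is the methylene of the ethyl group on the opposite side of the carbonyl; nothing changes at it here.

On the product side C2 carries the former H3 in the place of C9, and the molecule is the aldehyde `C[CH2:8][CH:2]=O`. C3 and C9 have each given up one bond and sit next to each other. C9-C3 rises to a double bond. The three-carbon fragment is the alkene `[CH2:9]=[CH:3]C`. Atom count as a check: three carbons in each product, six in the ketone. At the saddle point the reacting atoms C2, C9, C3 and H3 form a ring of four atoms.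

How high is that saddle point? Conventions come ahead of any number.

The energies are electronic energies, without zero-point or thermal corrections; the level is B3LYP-D3/TZVP, the medium the gas phase; a barrier counts from the side before its step, each molecule optimised on its own. From the RGD1 data set come the energies, at B3LYP-D3/TZVP; from us the bond orders and charges, at B3LYP-D3(BJ)/def2-SVP on its geometries; the set tied each saddle point to its reaction by a trained classifier and reports no path followed from any of them at a DFT level.

For the climb the calculation gives a barrier of 76.1 kcal/mol for step 1. Between the two sides stands a reaction energy of 27.5 kcal/mol for step 1.

How far has each bond come in that one picture? For the vocabulary: charges are IAO charges and bond orders are Wiberg bond orders in the IAO basis, at B3LYP-D3(BJ)/def2-SVP on the data set's geometries. The optimised structure has C2-H3 at 1.22 Å and C3-H3 at 1.70 Å and C9-C2 at 1.72 Å at the saddle point of step 1. Among the bond orders there are a bond order of 0.64 for C2-H3, a bond order of 0.21 for C3-H3 and a bond order of 0.68 for C9-C2. The bond that is double in the alkene shows a bond order of 1.18 for C9-C3.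

Now the joint, and a word on what the labels are worth.

An atom keeps its label through the whole chain. Among like atoms of a molecule, which one carries a label on is our convention, no finding.

In step 2 C8-C3 and C2-C9 form and C8-C2 breaks. The reactant side is the pair from above, `C=CC` and `CCC=O`, with labels `C[CH:3]=[CH2:9]` and `C[CH2:8][CH:2]=O`. In the aldehyde C2 carries the oxygen, the former H3 and C8, and C8 is the methylene of the ethyl group. In the alkene C9 is the terminal methylene and C3 is the carbon with the methyl group.

On the product side the ethyl group and the formyl group sit on the two carbons of what was the double bond. The formyl carbon C2, with its oxygen and the former H3, is on C9; the ethyl group is attached by C8 to C3. C3-C9 drops to a single bond. The molecule is `CC[C@@H](C)CC=O`, with labels `C[CH2:8][C@@H:3](C)[CH2:9][CH:2]=O`: a five-carbon aldehyde chain with a methyl branch at C3. In this product C3 bears four different groups, namely the methyl, the ethyl group, a hydrogen and the methylene C9 that holds the formyl group, and the drawing marks its configuration. The ketone at the top of these notes and this aldehyde both have six carbons and one oxygen; they are isomers.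

At the saddle point the reacting atoms C8, C3, C9 and C2 form a ring of four atoms, this one made of carbons alone. The computed climb is a barrier of 66.6 kcal/mol for step 2. Seen from the product, there is a reverse barrier of 87.0 kcal/mol for step 2. For the step as a whole the calculation has a reaction energy of -20.3 kcal/mol for step 2.

Which of the changing bonds has come how far in this picture? The geometry has C8-C3 at 2.40 Å and C2-C9 at 1.66 Å and C8-C2 at 1.94 Å at the saddle point of step 2. The bond orders to set beside those distances are a bond order of 0.25 for C8-C3, a bond order of 0.72 for C2-C9 and a bond order of 0.54 for C8-C2. The alkene bond shows a bond order of 1.19 for C3-C9.

The bookkeeping across both steps gets one sentence of its own.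

From the first structure to the last, by the labels: C2-H3 and C8-C3 are there at the end and were not at the start; C3-H3 and C8-C2 were there at the start and are not at the end; C9-C2 breaks and forms again on the way.

Now the energies of the chain as a whole, with the caveat up front.

The numbers do not say that a molecule would take this road: the data set holds each step as an entry of its own, and the joining is ours: one entry's product side is the next entry's reactant side, and its energies in the two entries agree within 0.05 kcal/mol.

On one common scale there is the products of step 1 lying 27.5 kcal/mol above the starting molecule. On which step to single out: the largest barrier is step 1's, 76.1 kcal/mol; the largest rise, 94.1 kcal/mol, runs from the starting molecule to step 2's saddle point: judged by electronic energy, no step of this chain is called the slowest. On the top: the saddle point of step 2, 94.1 kcal/mol above the starting molecule, is the highest point of this chain. The arithmetic for that point: the saddle point of step 2 lies 94.1 kcal/mol above the starting molecule: the products of step 1 lie 27.5 kcal/mol above the starting molecule, and step 2's barrier of 66.6 kcal/mol comes on top of that. Where the chain stops: the end of this chain lies 7.2 kcal/mol above the starting molecule. The rise to remember: from the starting molecule to the saddle point of step 2 this chain rises by 94.1 kcal/mol: the largest rise from any of its points to a later saddle point. And for the pair of molecules in the middle, what does each direction cost? The way on from the products of step 1, 66.6 kcal/mol to get over step 2's saddle point, is higher than the way back, 48.6 kcal/mol to get over step 1's.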